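I start with the bonds in `C/[N+:6]([CH2-:5])=[CH:4]\C#N.C[N:7]=[CH2:2]>>C[N:6]1[CH2:5][CH2:2][N:7](C)[CH:4]1C#N`. C4-N7 forms. C5-C2 forms. N7-C2 drops to a single bond, and so does C4-N6. The product `CN1CCN(C)C1C#N` carries a five-membered ring. As drawn, from left to right, this step is a 1,3-dipolar cycloaddition of an azomethine ylide to an imine.

Now the open questions. How high is the barrier of this one saddle point? Which kind of energy do I quote it in? From which starting point do I count it? I take them in turn.

I need a convention now. Here the level is ωB97M-V/def2-TZVP//B3LYP-D3(BJ)/def2-SVP in the gas phase, energies are told in electronic energy and a barrier is measured from the separated molecules, save where something else is named. I begin with the bare electronic energy, and the calculation gives a barrier that comes to 5.4 kcal/mol above the separated molecules, in electronic energy at ωB97M-V/def2-TZVP//B3LYP-D3(BJ)/def2-SVP in the gas phase. Zero-point energy is the next kind, and with it I write down a barrier that comes to 7.4 kcal/mol above the separated molecules, in electronic energy with zero-point energy at ωB97M-V/def2-TZVP//B3LYP-D3(BJ)/def2-SVP in the gas phase.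

The enthalpy of activation is the heat content of the transition state minus that of the molecules at the starting point of the count. For this step I get a barrier that comes to 6.6 kcal/mol above the separated molecules, in enthalpy at ωB97M-V/def2-TZVP//B3LYP-D3(BJ)/def2-SVP in the gas phase. Free energy comes next, and I write down a barrier that comes to 19.8 kcal/mol above the separated molecules, in free energy (harmonic, 1 atm) at ωB97M-V/def2-TZVP//B3LYP-D3(BJ)/def2-SVP in the gas phase. Now I change the treatment of the low modes, and I have a barrier that comes to 20.1 kcal/mol above the separated molecules, in free energy (low modes after Grimme, 1 atm) at ωB97M-V/def2-TZVP//B3LYP-D3(BJ)/def2-SVP in the gas phase. Then I change the standard state. The harmonic treatment now brings a barrier that comes to 17.9 kcal/mol above the separated molecules, in free energy (harmonic, 1 M) at ωB97M-V/def2-TZVP//B3LYP-D3(BJ)/def2-SVP in the gas phase. The Grimme treatment brings a barrier that comes to 18.2 kcal/mol above the separated molecules, in free energy (low modes after Grimme, 1 M) at ωB97M-V/def2-TZVP//B3LYP-D3(BJ)/def2-SVP in the gas phase.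

Now the starting point. Until now I counted from the separated molecules. The two partners also form a complex, a minimum at the reactant end of the path. I turn to that zero and get a barrier that comes to 11.4 kcal/mol above the complex of the two partners, in electronic energy at ωB97M-V/def2-TZVP//B3LYP-D3(BJ)/def2-SVP in the gas phase. The free-energy count brings a barrier that comes to 15.1 kcal/mol above the complex of the two partners, in free energy (harmonic, 1 atm) at ωB97M-V/def2-TZVP//B3LYP-D3(BJ)/def2-SVP in the gas phase.

How far apart do the two zeros lie? Counted from the complex of the two partners the barrier in electronic energy at B3LYP-D3(BJ)/def2-SVP in the gas phase is 9.2 kcal/mol higher than counted from the separated molecules. The depth of the complex is no sharp number here: in a double-zeta basis close partners borrow each other's basis functions, and that lowers both the complex and the transition state by a few kcal/mol against the separated molecules.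

Where does the step lead? The step shows a -35.9 kcal/mol reaction energy between the minima at the two ends of the path, in electronic energy at B3LYP-D3(BJ)/def2-SVP in the gas phase. The path has a -46.3 kcal/mol reaction energy between the minima at the two ends of the path, in electronic energy at ωB97M-V/def2-TZVP//B3LYP-D3(BJ)/def2-SVP in the gas phase.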